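The forecaster reasoned that a linear three-atom dipole like this one would be very reluctant to react. We put the drawing up on the board and read it slowly: `[N-:8]=[N+:7]=[O:1].C/[CH:2]=[CH:6]/C1CCC1>>C[C@@H:2]1[N:8]=[N:7][O:1][C@H:6]1C1CCC1`.

As drawn, from left to right, this step is a 1,3-dipolar cycloaddition of nitrous oxide to an alkene.

Partner A is `[N-:8]=[N+:7]=[O:1]`, which bears O1, N7 and N8, and partner B is `C/[CH:2]=[CH:6]/C1CCC1`, which bears C2 and C6.

Let us read the atoms off the drawing. O1 and N8 are the two ends of the chain in partner A, and N7 stands between them. In partner B, C2 carries the methyl group and C6 carries the cyclobutyl ring. Two bonds form, O1-C6 and N8-C2, so a five-membered ring closes through O1, N7, N8, C2 and C6. On the way C6-C2 drops to a single bond, and O1-N7 drops to a single bond as well.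

Now we follow the forecaster through the same drawing. The forecaster reasoned that the pi bonds of partner A are strong. It reasoned that partner A must bend away from linearity to reach the transition state. The forecaster argued that the two alkyl groups on partner B should help a little. It also argued that pyramidalizing C2 and C6 should cost something. The forecaster concluded that these two effects would roughly cancel, and it settled on one figure for the barrier from that balance.

The forecaster turned next to the two new bonds. The forecaster reasoned that the terminal nitrogen N8 is the more reactive end of the dipole. It expected the N8-C2 bond to develop first, at the carbon with the methyl group. The O1-C6 bond should lag, beside the cyclobutyl ring. The forecaster reasoned that a moderate release of energy and a hard climb should place the transition state neither very early nor very late, so it called the transition state central.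

With that on the board, we turn to the calculation and begin at the saddle point itself. The optimised structure has a single imaginary frequency of 429i cm-1, and the path runs in one stage.

We take the two forming bonds one at a time, starting from the nitrogen end. There the calculation has N8-C2 at 2.01 Å at the transition state. The forecast of 2.15 Å for N8-C2 came out 0.14 Å too long, which counts as a hit. For comparison, the ring has N8-C2 at 1.48 Å at the product end of the path.

We cross over to the oxygen end of the chain. Here the optimised structure has O1-C6 at 2.12 Å at the transition state. The forecast of 2.35 Å for O1-C6 came out 0.23 Å too long. Its counterpart in the ring is O1-C6 at 1.44 Å at the product end of the path.

We need a yardstick for the electrons as well as for the distances: bond orders are Wiberg bond orders in the IAO basis and charges are IAO charges, at B3LYP-D3(BJ)/def2-SVP. With that agreed, we can ask how far the new bonds have come. The bond order of N8-C2 at the transition state, 0.43, is larger than that of O1-C6, 0.31. Among the bonds that the partners bring along, the structure holds a C6-C2 bond order of 1.45 at the transition state, an O1-N7 bond order of 1.38 and an N8-N7 bond order of 2.08. Counted as progress, N8-C2 stands at 45% of its change in bond order, while O1-C6 stands at 34% of its change in bond order. In the motion across the saddle, of the stretching of the two forming bonds in the imaginary mode, O1-C6 makes up 43%, and of the stretching of the two forming bonds in the imaginary mode, N8-C2 makes up 57%. We also write down a synchronicity of 0.86 at the transition state. On average the two forming bonds stand at 39% of their change in bond order at the transition state. The blind forecast that the transition state would be central does not hold: the transition state is early.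

That leaves the energy, and we agree on one convention for it: unless the sentence names something else, read every energy as electronic energy with zero-point energy at ωB97M-V/def2-TZVP on geometries from B3LYP-D3(BJ)/def2-SVP in the gas phase and every barrier as measured from the separated molecules. The orbitals of the two partners come next on the board. The gap from the HOMO of partner A to the LUMO of partner B at B3LYP-D3(BJ)/def2-SVP, 9.8 eV, is larger than the gap from the HOMO of partner B to the LUMO of partner A at B3LYP-D3(BJ)/def2-SVP, 6.0 eV.

What does the whole step release from one side of the arrow to the other? The calculation gives a reaction energy of -11.6 kcal/mol in electronic energy with zero-point energy between the separate, relaxed molecules of the two sides at ωB97M-V/def2-TZVP//B3LYP-D3(BJ)/def2-SVP in the gas phase.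

Then we ask what the climb is made of, with each partner bent into its shape at the saddle point. The 35.0 kcal/mol of electronic energy to distort partner A, the 9.3 kcal/mol of electronic energy to distort partner B and the electronic interaction energy of -22.0 kcal/mol between them add up to the barrier of 22.3 kcal/mol in electronic energy above the separated molecules at B3LYP-D3(BJ)/def2-SVP in the gas phase.

One value remains for the board, the one the forecaster aimed at. The calculation gives a barrier of 28.7 kcal/mol in electronic energy with zero-point energy above the separated molecules at ωB97M-V/def2-TZVP//B3LYP-D3(BJ)/def2-SVP in the gas phase. The blind forecast of 27.0 kcal/mol for the barrier in electronic energy with zero-point energy above the separated molecules at ωB97M-V/def2-TZVP//B3LYP-D3(BJ)/def2-SVP in the gas phase came out 1.7 kcal/mol too low, which counts as a hit.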